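Both paths start from the same two molecules, `[CH:3]#[N+:6][NH-:7]` and `[CH2:2]=[C:9](NC(C)=O)C(=O)OC`. The three-atom chain of the former runs C3, N6, N7, with a formal plus charge on N6 and a formal minus charge on N7, and both ends carry a hydrogen. The latter has a carbon-carbon double bond between C9 and C2: C9 bears the ester group and the acetamido group, and C2 is a methylene end. Two bonds form on each path, and each product has a ring of five atoms. In both products C9-C2 drops to a single bond and C3-N6 drops to a double bond.

What, then, separates the paths? It is the way the chain meets the double bond. On the substituted carbon at carbon path, C3 bonds to C9 and N7 bonds to C2, as in `[CH:3]#[N+:6][NH-:7].COC(=O)[C:9](NC(C)=O)=[CH2:2]>>COC(=O)[C@:9]1(NC(C)=O)[CH:3]=[N:6][NH:7][CH2:2]1`. The ring of the product has the substituted carbon joined to C3 and C2. On the substituted carbon at nitrogen path the chain lies the other way round: C3 bonds to C2 and N7 bonds to C9, as in `[CH:3]#[N+:6][NH-:7].COC(=O)[C:9](NC(C)=O)=[CH2:2]>>COC(=O)[C@:9]1(NC(C)=O)[NH:7][N:6]=[CH:3][CH2:2]1`. The substituted carbon of that product is joined to N7 and C2. Three questions are open. How far has each new bond come at each transition state? How high is each barrier? In what do the two transition states differ?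

Throughout, bond orders are Wiberg bond orders in the IAO basis and charges are IAO charges, at B3LYP-D3(BJ)/def2-SVP. At the transition state of each path the reacting atoms form a ring of five atoms, and the ester carbonyl group is s-trans to the reacting C9-C2 double bond on both.

Take the path with C3 heading for C9. Its saddle point has C3-C9 at 2.46 Å and N7-C2 at 2.10 Å at the transition state of the substituted carbon at carbon path. Which of the two new bonds has come further here? At the transition state of the substituted carbon at carbon path, N7-C2 is further along than C3-C9.

Now the path with C3 heading for C2. The optimised structure has C3-C2 at 2.21 Å and N7-C9 at 2.69 Å at the transition state of the substituted carbon at nitrogen path. The same question applies to this pair of bonds, and at the transition state of the substituted carbon at nitrogen path, N7-C9 is less advanced than C3-C2. Where along the reaction do the two saddle points stand? The transition state is early in both paths.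

Next come the heights. The level is ωB97M-V/def2-TZVP//B3LYP-D3(BJ)/def2-SVP in the gas phase and the energies are given in electronic energy, unless something else is named; a barrier is counted from the separated molecules. Set side by side, going from the substituted carbon at nitrogen path to the substituted carbon at carbon path raises the barrier in electronic energy above the separated molecules at ωB97M-V/def2-TZVP//B3LYP-D3(BJ)/def2-SVP in the gas phase by 3.0 kcal/mol, from 2.2 kcal/mol to 5.2 kcal/mol. The substituted carbon at nitrogen path is favoured over the substituted carbon at carbon path, of the paths computed.

Does the gap hang on the method used for the energies? The barrier in electronic energy above the separated molecules at B3LYP-D3(BJ)/def2-SVP in the gas phase on the substituted carbon at carbon path, 1.4 kcal/mol, is higher than that on the substituted carbon at nitrogen path, -1.9 kcal/mol.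

And what of the two products, each set against the separate molecules? The reaction energy in electronic energy between the separate, relaxed molecules of the two sides at ωB97M-V/def2-TZVP//B3LYP-D3(BJ)/def2-SVP in the gas phase on the substituted carbon at nitrogen path, -64.4 kcal/mol, is lower than that on the substituted carbon at carbon path, -61.4 kcal/mol.

That leaves the third question, and the charges at the two saddle points come in here. The carbons of the former double bond carry 0.02 e on C9 at the transition state of the substituted carbon at carbon path and -0.25 e on C2. On the other path they carry -0.29 e on C2 at the transition state of the substituted carbon at nitrogen path and 0.06 e on C9.

What of the chain's two ends? At the carbon end, the charge on C3 at the transition state of the substituted carbon at nitrogen path, -0.12 e, is more positive than that at the transition state of the substituted carbon at carbon path, -0.15 e. At the nitrogen end, the charge on N7 at the transition state of the substituted carbon at nitrogen path, -0.39 e, is more negative than that at the transition state of the substituted carbon at carbon path, -0.31 e.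

Does the barrier go along with the charge on N7 at the transition state? In this pair the lower barrier in electronic energy above the separated molecules at ωB97M-V/def2-TZVP//B3LYP-D3(BJ)/def2-SVP in the gas phase goes with the more negative charge on N7 at the transition state.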